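What sits on the reacting atoms? In `CC[N-:6]/[N+:4](C)=[N:8]/C` an ethyl group stands on N6, and N4 and N8 each carry a methyl group. In `C[C:2]#[CH:1]` a methyl group stands on C2, while C1 carries a hydrogen. The step as drawn is `CC[N-:6]/[N+:4](C)=[N:8]/C.C[C:2]#[CH:1]>>CC[N:6]1[N:4](C)[N:8](C)[C:2](C)=[CH:1]1`. As drawn, from left to right, this step is a 1,3-dipolar cycloaddition of an azimine to an alkyne. Two bonds must form, N6-C1 and N8-C2, while N8-N4 drops to a single bond and C1-C2 drops from a triple to a double bond. The product holds a five-membered ring.

What would one guess from these drawings alone? The forecaster reasoned that alkyl groups on all three nitrogens and the negative charge on N6 would raise the highest occupied orbital of the dipole. It expected that orbital to donate into the empty orbital of the alkyne. It thought the methyl group on C2 would slightly hinder the approach. It judged that unactivated propyne would keep the barrier from being very low, but it reasoned that dipoles of this allyl type should react readily. For the reaction energy the forecaster reasoned that one weak nitrogen-nitrogen pi bond and one carbon-carbon pi bond would be traded for two new carbon-nitrogen sigma bonds. It expected the dipole to lose its charge separation, and it judged the azimine a high-energy species. It concluded that the step should run downhill.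

How high is the saddle point, then, and counted from where? That has to be fixed before any number means anything. Barriers are counted from the separated molecules; unless something else is named they are given in electronic energy, in the gas phase, at ωB97M-V/def2-TZVP//B3LYP-D3(BJ)/def2-SVP. The calculation arrives at a barrier of 28.3 kcal/mol in electronic energy above the separated molecules at ωB97M-V/def2-TZVP//B3LYP-D3(BJ)/def2-SVP in the gas phase. The blind forecast of 13.0 kcal/mol for the barrier in electronic energy above the separated molecules at ωB97M-V/def2-TZVP//B3LYP-D3(BJ)/def2-SVP in the gas phase came out 15.3 kcal/mol too low.

What if the two molecules first meet in a complex? That minimum at the reactant end of the path offers a second starting point. The same saddle point then carries a barrier of 20.0 kcal/mol in electronic energy above the complex of the two partners at ωB97M-V/def2-TZVP//B3LYP-D3(BJ)/def2-SVP in the gas phase.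

Next, how much of the number depends on the method chosen? With the saddle point and the minima on both sides kept as optimised at B3LYP-D3(BJ)/def2-SVP, the barrier in electronic energy above the separated molecules in the gas phase comes to 23.5 kcal/mol at B3LYP-D3(BJ)/def2-SVP, 22.4 kcal/mol at B3LYP-D3(BJ)/6-31G(d), 22.8 kcal/mol at PBE0-D3(BJ)/def2-SVP, 26.9 kcal/mol at ωB97X-D/def2-SVP and 28.3 kcal/mol at ωB97M-V/def2-TZVP. Taken one at a time, in electronic energy in the gas phase, the change from B3LYP-D3(BJ)/def2-SVP to PBE0-D3(BJ)/def2-SVP//B3LYP-D3(BJ)/def2-SVP moves the barrier, counted from the separated molecules, by 0.7 kcal/mol, which counts as about the same. Beside it, in electronic energy in the gas phase, the change from B3LYP-D3(BJ)/def2-SVP to ωB97X-D/def2-SVP//B3LYP-D3(BJ)/def2-SVP raises the barrier, counted from the separated molecules, by 3.4 kcal/mol.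

Where does the step lead once the ring has closed? The path ends with a -47.9 kcal/mol reaction energy in electronic energy between the minima at the two ends of the path at ωB97M-V/def2-TZVP//B3LYP-D3(BJ)/def2-SVP in the gas phase. The same path also carries a -45.9 kcal/mol reaction energy in electronic energy between the minima at the two ends of the path at B3LYP-D3(BJ)/def2-SVP in the gas phase. A second count shows a -53.5 kcal/mol reaction energy in electronic energy between the separate, relaxed molecules of the two sides at ωB97M-V/def2-TZVP//B3LYP-D3(BJ)/def2-SVP in the gas phase. The blind forecast of -48.0 kcal/mol for the reaction energy in electronic energy between the separate, relaxed molecules of the two sides at ωB97M-V/def2-TZVP//B3LYP-D3(BJ)/def2-SVP in the gas phase came out 5.5 kcal/mol too high.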